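Student: People quote several numbers as "the barrier" of one step. Which one is it for this reaction?

Tutor: Let us read the bonds off the drawing: in `n1c(c(nc2c1[n:1]cnc2N)-c1cccc(O)c1)-c1cccc(c1)O.c1(ccc(F)cc1)[CH2:3][Br:9]>>Nc1c2nc(-c3cc(ccc3)O)c(-c3cccc(O)c3)nc2[n+:1]([CH2:3]c2ccc(cc2)F)cn1.[Br-:9]`, N1-C3 forms and C3-Br9 breaks. N1 is a ring nitrogen of the substrate, and C3 is the methylene carbon of the fluorobenzyl bromide, bonded to Br9. In the product, N1 carries a formal positive charge and the bromide ion stands on its own.

The change drawn is a halide displacement at carbon by a pyridine-type ring nitrogen.

Three questions are open. How high does the saddle point of this step stand? Does that height change with the kind of energy? And does it change with the zero of the count?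

For the heights, gas-phase electronic energy is meant, measured from the separate molecules, except where stated. The neural network potential OrbMol v2 gave both geometries and energies. On that convention, the step has a barrier of 20.9 kcal/mol above the separated molecules, in electronic energy. The barrier rests on one starting conformer.

Now for the kind of energy. Low modes after Grimme means that each vibration's entropy lies between that of a harmonic oscillator and that of a free rotor, the softer the vibration the closer to the rotor, while zero-point energy and enthalpy stay harmonic. Treated this way, the same saddle point carries a barrier of 35.9 kcal/mol above the isolated molecules, in free energy (low modes after Grimme, at 298 K and 1 atm). The barrier from the separate molecules rises by 15.0 kcal/mol when free energy takes the place of electronic energy.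

Next comes the zero. Two partners offer two zeros to choose between: the molecules apart, or the pair that they form. Taking the pair, the calculation yields a barrier of 28.1 kcal/mol above the complex of both partners, in electronic energy. The electronic barrier is 7.2 kcal/mol higher from the complex of the two partners than from the separated molecules. The free-energy count on that same zero comes out as a barrier of 29.7 kcal/mol above the partners' complex, in free energy. The potential aims to copy ωB97M-V in def2-TZVPD.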